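`C[C@@H:1]1[CH2:8][C:2](CC#N)=[N:7]1>>C/[CH:1]=[N:7]\[C:2](CC#N)=[CH2:8]`

`CC(=O)[C:2]1=[N:7][C@H:1](C)[CH2:8]1>>CC(=O)[C:2](/[N:7]=[CH:1]\C)=[CH2:8]`

Read from left to right, both reactions drawn here are of one class: each is a four-electron ring opening of a 1-azetine.

Same in both: a four-membered ring of C1, C8, C2 and N7, with a double bond between C2 and N7, a methylene at C8, and a methyl and a hydrogen on C1. The bond changes are shared too. C8-C1 breaks, which opens the ring. C2-N7 drops to a single bond, while C8-C2 and N7-C1 each rise to a double bond. One group differs, and it stands on C2: the cyanomethyl member has a cyanomethyl group there, joined through its methylene carbon, and the acetyl member has an acetyl group, joined through its carbonyl carbon. C2 is no end of the broken bond, but it is bonded to C8, which is. Each product is an open chain running C8, C2, N7, C1: a terminal methylene at C8, the varied group still on C2, and the methyl on C1.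

Each structure is the one optimised at B3LYP-D3(BJ)/def2-SVP, whatever the level of its energy; the barriers are told in electronic energy, in the gas phase; gaps of 1.0 kcal/mol or less are left uncalled; both members' barriers are counted from the reactant at its lowest located minimum.

At B3LYP/def2-SVP, the cyanomethyl member has a barrier of 39.6 kcal/mol and the acetyl member one of 38.5 kcal/mol; the acetyl member's is the lower by 1.1 kcal/mol.

The barriers at B3LYP-D3(BJ)/def2-SVP are 38.5 kcal/mol for the cyanomethyl member and 37.6 kcal/mol for the acetyl member; with 0.9 kcal/mol between the two, the barriers are too close to call.

Going from B3LYP/def2-SVP to B3LYP-D3(BJ)/def2-SVP, the barrier of the cyanomethyl member moves by -1.1 kcal/mol, that of the acetyl member by -0.9 kcal/mol: the gap (the acetyl member's barrier less the cyanomethyl member's) goes from -1.1 kcal/mol to -0.9 kcal/mol and so moves by 0.2 kcal/mol.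

For the 399 pairs counted in this class, which 336 reactions make up, 0.3 kcal/mol is the median size of a barrier's move and 0.2 kcal/mol that of a gap's; eight of ten gaps move by 0.8 kcal/mol or less; the order that is called at B3LYP/def2-SVP, in 266 pairs, stands at B3LYP-D3(BJ)/def2-SVP in 254, is turned round in none and is too close to call in 12; this pair is among those counted.

Where a further pair of the class comes in, the gap at B3LYP/def2-SVP stands for the gap at B3LYP-D3(BJ)/def2-SVP, give or take 0.8 kcal/mol in eight cases of ten; the barriers themselves move somewhat further: 0.3 kcal/mol in the median against 0.2 kcal/mol, less than twice as far; the 0.8 kcal/mol comes from the spread of the gaps' moves and holds nothing of the error of either level.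

The gap of this pair moves by 0.2 kcal/mol, which lies within the 0.8 kcal/mol of eight in ten; the order of the two is called at B3LYP/def2-SVP and too close to call at B3LYP-D3(BJ)/def2-SVP.

How often such an estimate holds was counted on some computed cases of the class; for further cases it may hold less often.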